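The forecaster reasoned that two formyl groups trade places across one bond. That much can be read off the drawing. In `C[N:4]([CH:9]=O)[C@@H:7](C)[CH:3]=O` the nitrogen N4 carries the formyl carbon C9, and the neighbouring carbon C7 carries the formyl carbon C3. In `C[N:4]([CH:3]=O)[C@H:7](C)[CH:9]=O` the two formyl carbons have changed hosts. C7-C3 breaks and N4-C9 breaks. N4-C3 forms and C7-C9 forms. The reacting atoms make a ring of four atoms at the saddle point.

What would somebody with only the drawing make of this? The forecaster argued that both ends of the path are the same compound with exchanged labels, so it expected a central transition state. It pictured both formyl carbons bridging the two hosts with weak partial bonds on either side. The forecaster thought that such a double shift should be costly. It reasoned that the carbonyl groups could take up some electron density during the bridging, and that the lone pair on nitrogen could push into the new bond. Even with that help the forecaster expected the cost to stay above that of a simple shift. For the breaking bonds it guessed that both would be stretched, and that the one to nitrogen would be the less stretched of the two. The forecaster thought the reason would be the smaller nitrogen atom and a residual hold of its lone pair on the departing carbon.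

What has to be known to begin with? The geometry of the saddle point, bond by bond. The starting value for the carbon-carbon bond is C7-C3 at 1.53 Å at the reactant end of the path. The optimised saddle point has C7-C3 at 2.12 Å at the transition state. The forecast of 2.15 Å for C7-C3 came out 0.03 Å too long, which counts as a hit.

How does the bond to nitrogen compare with its own start? It sets out as N4-C9 at 1.37 Å at the reactant end of the path. The computed structure shows N4-C9 at 1.47 Å at the transition state. On this length, the forecast of 2.05 Å for N4-C9 came out 0.58 Å too long.

Where do the two new bonds stand? In the same structure one finds N4-C3 at 1.50 Å and C7-C9 at 2.34 Å.

Which motion carries the molecule over the top? The saddle point has a single imaginary frequency of 481i cm-1, and of the stretching of the four forming and breaking bonds in the imaginary mode, C7-C3 makes up 88%.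

Lengths alone do not say how far each bond has changed. A convention is needed here: the bond orders are of Wiberg's kind, in the IAO basis and the charges are IAO charges, at B3LYP-D3(BJ)/def2-SVP. For the breaking pair, C7-C3 has covered 58% of the way to its product bond order at the transition state, and N4-C9 has covered 27% of the way to its product bond order. For the forming pair, N4-C3 has covered 67% of the way to its product bond order, and C7-C9 has covered 6% of the way to its product bond order. Over the whole set, the four forming and breaking bonds have made 40% of their change in bond order on average. The blind forecast that the transition state would be central does not hold: this is an early transition state.

What remains is the height of the pass, and an energy needs its terms stated: the level is M06-2X/def2-TZVP//B3LYP-D3(BJ)/def2-SVP in the gas phase and the energies are given in electronic energy, unless something else is named; a barrier is counted from the minimum at the reactant end of the path. The two ends of the path are joined by a 0.0 kcal/mol reaction energy in electronic energy between the minima at the two ends of the path at M06-2X/def2-TZVP//B3LYP-D3(BJ)/def2-SVP in the gas phase. The climb comes out as a barrier in electronic energy above the minimum at the reactant end of the path at M06-2X/def2-TZVP//B3LYP-D3(BJ)/def2-SVP in the gas phase that comes to 77.9 kcal/mol. As for the height, the blind forecast of 58.0 kcal/mol for the barrier in electronic energy above the minimum at the reactant end of the path at M06-2X/def2-TZVP//B3LYP-D3(BJ)/def2-SVP in the gas phase came out 19.9 kcal/mol too low.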